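Two hydrogen shifts start from the same triene, `Cl/[C:4]([CH3:1])=[CH:9]/[CH:2]=[CH:7]\[CH:6]=[CH:8]\Cl`, and they differ in where the hydrogen H1 ends up. The carbon chain runs C1, C4, C9, C2, C7, C6, C8, with C1 as the methyl carbon that holds H1 and with a chlorine on each of C4 and C8. Both paths move this one hydrogen, and on both the carbon skeleton and the two chlorines stay where they are drawn.

The one-seven hydrogen shift is drawn as `Cl/[C:4]([CH3:1])=[CH:9]/[CH:2]=[CH:7]\[CH:6]=[CH:8]\Cl>>Cl[C:4](=[CH2:1])/[CH:9]=[CH:2]\[CH:7]=[CH:6]/[CH2:8]Cl`. Here H1-C1 breaks and H1-C8 forms, at the chlorine-bearing end of the chain. All three double bonds move along: C1-C4, C9-C2 and C7-C6 each rise to a double bond, and C4-C9, C2-C7 and C6-C8 each drop to a single bond. The one-five hydrogen shift is drawn as `Cl/C=C/[CH:7]=[CH:2]\[CH:9]=[C:4](\Cl)[CH3:1]>>Cl/C=C/[CH2:7]/[CH:2]=[CH:9]\[C:4](Cl)=[CH2:1]`. H1-C1 breaks here too, but the new bond is H1-C7, on the fifth carbon of the chain. Only two double bonds move: C1-C4 and C9-C2 rise to double bonds, C4-C9 and C2-C7 drop to single bonds, and the double bond at the chlorine-bearing end stays as drawn. Each product again holds three double bonds.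

The fork leaves three things open. What do the two transition states look like? How high is each barrier? And in what do the two paths differ, once the barriers are known?

The transition states come next. By bond order is meant the Wiberg bond order in the IAO basis, by charge the IAO charge, at B3LYP-D3(BJ)/def2-SVP. Which of the two bonds at H1 has come further on the one-seven shift? At the transition state of the one-seven hydrogen shift to ZZ-triene path, H1-C1 and H1-C8 are about equally far along. The same question goes to the rival path, where H1-C1 and H1-C7 are about equally far along at the transition state of the one-five hydrogen shift to EZ-triene path. Where on its path does each saddle point stand? In the calculation, the transition state is central in both paths. What charge does the receiving carbon carry? The optimised structures show C8 with a charge of -0.19 e at the transition state of the one-seven hydrogen shift to ZZ-triene path, beside C7 with a charge of -0.22 e at the transition state of the one-five hydrogen shift to EZ-triene path.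

Now the heights of the two barriers. Unless something else is named, an energy here is an electronic energy at ωB97M-V/def2-TZVP on geometries from B3LYP-D3(BJ)/def2-SVP in the gas phase, and a barrier is counted from the reactant at its lowest located minimum. The two paths stand side by side as follows: from the one-seven hydrogen shift to ZZ-triene path to the one-five hydrogen shift to EZ-triene path the barrier in electronic energy above the reactant at its lowest located minimum at ωB97M-V/def2-TZVP//B3LYP-D3(BJ)/def2-SVP in the gas phase goes up by 13.5 kcal/mol, from 31.2 kcal/mol to 44.7 kcal/mol. On these computed barriers, the one-seven hydrogen shift to ZZ-triene path is favoured over the one-five hydrogen shift to EZ-triene path, of the paths computed.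

Do the two saddle points differ in how they are built? The two paths are about the same in the mean share of their change in bond order that the two forming and breaking bonds have made, the charge on H1, the charge on C1 and the synchronicity, all at the transition state. What of the two products? The calculation finds that the reaction energy in electronic energy between the separate, relaxed molecules of the two sides at ωB97M-V/def2-TZVP//B3LYP-D3(BJ)/def2-SVP in the gas phase on the one-seven hydrogen shift to ZZ-triene path, 7.5 kcal/mol, and that on the one-five hydrogen shift to EZ-triene path, 7.8 kcal/mol, are about the same. And how do the two barriers stand on the energies of the geometry optimisation itself? There, the barrier in electronic energy above the reactant at its lowest located minimum at B3LYP-D3(BJ)/def2-SVP in the gas phase on the one-seven hydrogen shift to ZZ-triene path, 25.7 kcal/mol, is lower than that on the one-five hydrogen shift to EZ-triene path, 43.3 kcal/mol.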